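`O=[S@@:5]1[CH2:6][C:7](F)=[CH:8][CH2:4][O:2]1>>O=[S:5]=[O:2].F[C:7](=[CH2:6])[CH:8]=[CH2:4]`

`O=[S@@:5]1[CH2:6][CH:7]=[CH:8][CH2:4][O:2]1>>O=[S:5]=[O:2].[CH2:6]=[CH:7][CH:8]=[CH2:4]`

The two reactions drawn here belong to one class: read from left to right, each is a retro-hetero-Diels-Alder loss of sulfur dioxide from a sultine to a diene.

The single change between the two structures stands on C7: the fluoro member carries a fluorine atom there, the hydrogen member a hydrogen atom. Each molecule is a six-membered ring of S5, C6, C7, C8, C4 and O2, with a further oxygen double-bonded to S5; the ring holds the C7-C8 double bond, and C4 and C6 are methylene carbons. In both reactions the C6-S5 and C4-O2 bonds break, and no bond forms between atoms that were apart. C6-C7 rises to a double bond, as does C8-C4; O2-S5 rises to a double bond, and C7-C8 drops to a single bond. C7 is an atom of neither breaking bond; it is bonded directly to C6, an end of C6-S5. The products are sulfur dioxide, from S5, O2 and the further oxygen, and a diene of C6, C7, C8 and C4: fluorobutadiene from the fluoro member, butadiene from the hydrogen member.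

The barriers are told in electronic energy, in the gas phase; the zero of both barriers is the reactant at its lowest located minimum; two barriers that lie 1.0 kcal/mol or less apart count as too close to call; one set of geometries, from B3LYP-D3(BJ)/def2-SVP, serves both levels.

The barriers at M06-2X/def2-TZVP are 24.4 kcal/mol for the fluoro member and 26.4 kcal/mol for the hydrogen member; between the two lies a gap of 2.0 kcal/mol, the fluoro member being the lower.

The fluoro member comes to a barrier of 23.5 kcal/mol at ωB97M-V/def2-TZVP, the hydrogen member to one of 26.0 kcal/mol; the gap is 2.5 kcal/mol, and the lower barrier is the fluoro member's.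

The change from M06-2X/def2-TZVP to ωB97M-V/def2-TZVP moves the fluoro member's barrier by -0.9 kcal/mol and the hydrogen member's by -0.4 kcal/mol; the gap, the hydrogen member's barrier less the fluoro member's, goes from +2.0 kcal/mol to +2.5 kcal/mol: a move of 0.5 kcal/mol.

Among 240 counted pairs that 221 reactions of the class form, a gap moves by 0.2 kcal/mol in the median where a barrier moves by 0.3 kcal/mol (sizes alone), and by 0.5 kcal/mol or less in eight pairs of ten; 110 of the pairs have a gap that is called at M06-2X/def2-TZVP: at ωB97M-V/def2-TZVP the order is kept in 98 of these, turned round in none and too close to call in 12; this pair is one of those counted.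

Should a further pair of this class come up, take the gap at M06-2X/def2-TZVP as the estimate of the gap at ωB97M-V/def2-TZVP, usually to within 0.5 kcal/mol; against a gap's 0.2 kcal/mol, a barrier's own median move is 0.3 kcal/mol: more, but not twice as much; the 0.5 kcal/mol comes from the spread of the gaps' moves and holds nothing of the error of either level.

Here the gap moves by 0.5 kcal/mol and so lies within the 0.5 kcal/mol that eight of ten keep; the pair's order holds: the fluoro member has the lower barrier at M06-2X/def2-TZVP and at ωB97M-V/def2-TZVP.

How often such an estimate holds was counted on some computed cases of the class; for further cases it may hold less often.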